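`[BH3-:4][NH3+:1].C[Si](C)(C)C[N:9]=[CH2:5]>>[BH2:4][NH2:1].C[Si](C)(C)C[NH:9][CH3:5]`

`[BH3-:4][NH3+:1].N#CC[N:9]=[CH2:5]>>[BH2:4][NH2:1].N#CC[NH:9][CH3:5]`

As drawn, from left to right, either reaction is a transfer of two hydrogens from an amine borane to an imine.

In the (trimethylsilyl)methyl member and the cyanomethyl member alike, the same amine borane stands on the left, with a formal negative charge on B4 and a formal positive charge on N1. Its partner in both is an imine whose C5 is a methylene end, double-bonded to N9. H1 passes from N1 to N9: H1-N9 forms and H1-N1 breaks. H4 passes from B4 to C5: H4-C5 forms and B4-H4 breaks. C5-N9 drops to a single bond. The one group that differs is the substituent on N9: a methylene linked to a silicon bearing three methyl groups in the (trimethylsilyl)methyl member, a methylene linked to a cyano group in the cyanomethyl member. This group sits directly on N9, an atom that gains a bond. The products are an aminoborane, with uncharged B4 and N1 bonded to each other, and a secondary amine in which N9 bears the former H1, the methyl group built from C5 and the former H4, and the varied group.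

Every barrier below is an electronic energy in the gas phase; no lower barrier is named where the two lie within 1.0 kcal/mol; the two barriers have one kind of zero: the separated molecules; each structure is the one optimised at B3LYP-D3(BJ)/def2-SVP, whatever the level of its energy.

At M06-2X/def2-TZVP the calculation gives 11.3 kcal/mol for the (trimethylsilyl)methyl member and 5.3 kcal/mol for the cyanomethyl member; the cyanomethyl member's is the lower by 6.0 kcal/mol.

At ωB97M-V/def2-TZVP one finds a barrier of 13.0 kcal/mol for the (trimethylsilyl)methyl member and of 7.7 kcal/mol for the cyanomethyl member; between the two lies a gap of 5.3 kcal/mol, the cyanomethyl member being the lower.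

Going from M06-2X/def2-TZVP to ωB97M-V/def2-TZVP, the barrier of the (trimethylsilyl)methyl member moves by +1.7 kcal/mol, that of the cyanomethyl member by +2.4 kcal/mol; the gap between the two, counted as the cyanomethyl member's barrier less the (trimethylsilyl)methyl member's, changes from -6.0 kcal/mol to -5.3 kcal/mol, by 0.7 kcal/mol.

Over 148 counted pairs, made of 122 reactions of this class, the same change of level moves a barrier by 1.8 kcal/mol in the median and a pair's gap by 0.3 kcal/mol, sizes without sign; eight of ten gaps move by 0.6 kcal/mol or less; counted over the 90 pairs whose gap is called at M06-2X/def2-TZVP: the same order at ωB97M-V/def2-TZVP in 80, the other order in none, too close to call in 10; this pair is among those counted.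

Should a further pair of this class come up, the gap at M06-2X/def2-TZVP stands for the gap at ωB97M-V/def2-TZVP, give or take 0.6 kcal/mol in eight cases of ten; a barrier by itself moves by 1.8 kcal/mol in the median, at least twice as far as a gap (0.3 kcal/mol); these numbers are on the change of level alone, not on how true either level is.

The gap of this pair moves by 0.7 kcal/mol, which lies beyond the 0.6 kcal/mol of eight in ten; the order of the two holds, with the cyanomethyl member the lower at M06-2X/def2-TZVP as at ωB97M-V/def2-TZVP.

How often such an estimate holds was counted on some computed cases of the class; for further cases it may hold less often.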